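Let us begin with what the forecaster has in front of it: the structures, the bonds that change, the level, the medium and the question asked. It has no number from the calculation: no energy, no length, no bond order. We write the step on the board: `[N-:1]=[N+:8]=[O:2].CC(=O)c1ccc([C:5]#[CH:9])cc1>>CC(=O)c1ccc(-[c:5]2[n:1][n:8][o:2][cH:9]2)cc1`.

As drawn, from left to right, this step is a 1,3-dipolar cycloaddition of nitrous oxide to an alkyne. Partner A is `[N-:1]=[N+:8]=[O:2]`, which bears N1, O2 and N8, and partner B is `[CH:9]#[C:5]c1ccc(C(C)=O)cc1`, which bears C5 and C9.

Now we read the drawing. In partner A, N8 stands in the middle, with N1 on one side and O2 on the other. In partner B, C5 and C9 share the triple bond; C5 carries the benzene ring, with an acetyl group at the para position, and C9 carries the hydrogen. The product has a five-membered ring that runs C5, N1, N8, O2, C9 and back to C5. Two bonds form, O2-C9 and N1-C5.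

That much stands on the board for anyone to read. The forecaster reasoned that partner A is a reluctant partner, linear and strongly bound. The forecaster thought that N1 and O2 would be only weakly nucleophilic and electrophilic. Partner A would have to bend appreciably before it could reach C5 and C9 at once, and that bending should cost a great deal of energy. Partner B should also have to bend its substituents out of line. The acetyl group should trim the barrier a little without changing its character. The forecaster concluded that these bending costs should give the barrier its height.

We turn to the two new bonds. The forecaster expected them to form with modest asynchrony. The forecaster probably erred in taking N1 for the more nucleophilic end, which in nitrous oxide is usually the oxygen. It expected N1-C5 to be the shorter and more advanced bond because C5 carries the aryl group, though in fact that group probably favours bonding at C9. On the forecaster's reasoning, O2 should be the weaker bond former, and O2-C9 should be the longer bond at the saddle point. The forecaster concluded that the transition state should sit midway along the path.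

We now bring in the calculation. What follows is electronic energy at ωB97X-D/def2-TZVP on geometries from B3LYP-D3(BJ)/def2-SVP in the gas phase, with each barrier counted from the complex of the two partners, wherever nothing else is named.

We look at the saddle point on the reaction path. The calculation locates it with a single imaginary frequency of 488i cm-1. Along the path the bonds change in one stage. Of the stretching of the two forming bonds in the imaginary mode, O2-C9 makes up 46%.

What do the two partners pay to reach this geometry? The electronic distortion energy of partner B at B3LYP-D3(BJ)/def2-SVP in the gas phase, 11.0 kcal/mol, is smaller than that of partner A, 29.1 kcal/mol. Once both are bent, they meet with an electronic interaction energy of -15.5 kcal/mol between the two distorted partners at the transition state at B3LYP-D3(BJ)/def2-SVP in the gas phase. The 29.1 kcal/mol of electronic energy to distort partner A, the 11.0 kcal/mol of electronic energy to distort partner B and the electronic interaction energy of -15.5 kcal/mol between them add up to the barrier of 24.6 kcal/mol in electronic energy above the separated molecules at B3LYP-D3(BJ)/def2-SVP in the gas phase.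

The barrier we came for is a 34.8 kcal/mol barrier at ωB97X-D/def2-TZVP//B3LYP-D3(BJ)/def2-SVP in the gas phase, in electronic energy, above the complex of the two partners. The blind forecast of 27.0 kcal/mol for the barrier in electronic energy above the complex of the two partners at ωB97X-D/def2-TZVP//B3LYP-D3(BJ)/def2-SVP in the gas phase proved 7.8 kcal/mol too low. Beyond the saddle point, the path ends with a -40.6 kcal/mol reaction energy at ωB97X-D/def2-TZVP//B3LYP-D3(BJ)/def2-SVP in the gas phase, in electronic energy, between the minima at the two ends of the path.

Next comes the geometry of the saddle point, bond by bond. On the oxygen side, the optimised structure has O2-C9 measuring 2.09 Å at the transition state. The forecast of 2.32 Å for O2-C9 proved 0.23 Å too long. On the nitrogen side, the same structure has N1-C5 measuring 2.08 Å. The forecast of 2.18 Å for N1-C5 proved 0.10 Å too long, which counts as a hit. For comparison, the closed ring has O2-C9 measuring 1.33 Å at the product end of the path and N1-C5 measuring 1.38 Å.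

Lengths are one way of reading the saddle point, and we add a second. The charges are IAO charges and the bond orders are of Wiberg's kind, in the IAO basis, at B3LYP-D3(BJ)/def2-SVP. The bond order of O2-C9 at the transition state, 0.30, and that of N1-C5, 0.35, are about the same. Inside the partners, the old bonds stand at a bond order of 1.43 for O2-N8 at the transition state, a bond order of 2.14 for N8-N1 and a bond order of 2.42 for C9-C5. Against the length of the path, O2-C9 stands at 25% of its change in bond order, and N1-C5 stands at 29% of its change in bond order. The two forming bonds have made 27% of their change in bond order on average. The step has a synchronicity of 0.92 at the transition state, and at the transition state, N1-C5 and O2-C9 are about equally far along. Between the partners, partner A has taken up 0.08 e of charge at the transition state, and partner B has given up 0.08 e of charge at the transition state. As to where the saddle point sits on the path, the blind forecast that the transition state would be central does not hold: the transition state is early.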